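`C/[C:2](=[CH:7]/[C:4](C(F)(F)F)=[O:1])[O:5][C:8](=O)c1ccccc1F>>C[C:2](/[CH:7]=[C:4](/C(F)(F)F)[O:1][C:8](=O)c1ccccc1F)=[O:5]`

`C/[C:2](=[CH:7]/[C:4](C(F)(F)F)=[O:1])[O:5][C:8](=O)c1ccc(Cl)cc1>>C[C:2](/[CH:7]=[C:4](/C(F)(F)F)[O:1][C:8](=O)c1ccc(Cl)cc1)=[O:5]`

Each of the two reactions drawn here, read from left to right, is a 1,5-shift of an acyl group between the two oxygens of an enol ester of a 1,3-dicarbonyl compound.

What stays the same in both reactions is the whole frame around the acyl group. The 2-fluorophenyl member and the 4-chlorophenyl member each start with a methyl group on C2, a trifluoromethyl group on C4, and C7, carrying one hydrogen, between C2 and C4. C2 is double-bonded to C7 and single-bonded to O5. C4 is a ketone carbon, with O1 as its oxygen. O5 carries the acyl carbon C8, which has its own carbonyl oxygen and an aromatic ring.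

The bond changes are the same in both members: O1-C8 forms and O5-C8 breaks. Along the chain between the two oxygens, O1-C4 drops to a single bond and C4-C7 rises to a double bond. In the same step, C7-C2 drops to a single bond and C2-O5 rises to a double bond.

The one group that is changed is the aromatic ring on C8. In the 2-fluorophenyl member, fluorine stands on the ring carbon next to the one bonded to C8. In the 4-chlorophenyl member, chlorine stands on the ring carbon opposite that one. Either way, the ring is bonded directly to C8, an atom that gains one bond and loses one.

Each product is again an enol ester: C2 is now a ketone carbon bearing the methyl group, and the acyl group sits on O1, attached to C4, which still bears the trifluoromethyl group.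

The zero of both barriers is the reactant at its lowest located minimum; the barriers are told in electronic energy, in the gas phase; two barriers that lie 1.0 kcal/mol or less apart count as too close to call; no structure is optimised anew for either level: the geometries are those of B3LYP-D3(BJ)/def2-SVP.

At M06-2X/def2-TZVP, the 2-fluorophenyl member has a barrier of 18.7 kcal/mol and the 4-chlorophenyl member one of 20.5 kcal/mol, a gap of 1.8 kcal/mol with the 2-fluorophenyl member as the lower.

The 2-fluorophenyl member's barrier stands at 16.2 kcal/mol and the 4-chlorophenyl member's at 18.0 kcal/mol at ωB97M-V/def2-TZVP: the two lie 1.8 kcal/mol apart, and the 2-fluorophenyl member has the lower barrier.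

Set against M06-2X/def2-TZVP, ωB97M-V/def2-TZVP moves the 2-fluorophenyl member's barrier by -2.5 kcal/mol and the 4-chlorophenyl member's by -2.5 kcal/mol: taken as the 4-chlorophenyl member's barrier less the 2-fluorophenyl member's, the gap is +1.8 kcal/mol before the change and after, no move to the tenth.

Over 311 counted pairs, made of 235 reactions of this class, the median size of a barrier's move is 2.3 kcal/mol, that of a gap's move 0.2 kcal/mol; 0.4 kcal/mol or less holds for eight of ten gaps; the order that is called at M06-2X/def2-TZVP, in 170 pairs, stands at ωB97M-V/def2-TZVP in 158, is turned round in none and is too close to call in 12; this pair is one of those counted.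

Turning to a further pair of the class, the gap at M06-2X/def2-TZVP stands for the gap at ωB97M-V/def2-TZVP, give or take 0.4 kcal/mol in eight cases of ten; against a gap's 0.2 kcal/mol, a barrier's own median move is 2.3 kcal/mol: twice as much or more; what is counted is how the change of level carries through a pair, not the error of either level.

This pair's own move of the gap, 0.0 kcal/mol, lies within the 0.4 kcal/mol of eight in ten; and the order stands: the lower barrier is the 2-fluorophenyl member's at M06-2X/def2-TZVP and at ωB97M-V/def2-TZVP.

How often such an estimate holds was counted on some computed cases of the class; for further cases it may hold less often.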